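`O=[S@@:3]1[CH2:6][CH:2]=[CH:5][CH2:4][O:8]1>>O=[S:3]=[O:8].[CH2:6]=[CH:2][CH:5]=[CH2:4]`

`O=[S@:3]1[CH2:6][C:2](c2ccc(F)cc2)=[CH:5][CH2:4][O:8]1>>O=[S:3]=[O:8].Fc1ccc([C:2](=[CH2:6])[CH:5]=[CH2:4])cc1`

One class holds both reactions shown: taken from left to right as drawn, either one is a retro-hetero-Diels-Alder loss of sulfur dioxide from a sultine to a diene.

Both reactions take the same ring apart. The left-hand side of each holds one molecule, a sultine whose six-membered ring runs S3, C6, C2, C5, C4, O8 and back to S3, with a double bond between C2 and C5. The right-hand side of each holds two molecules: sulfur dioxide, which contains S3 and O8, and a diene, which contains the chain C6, C2, C5, C4. C6-S3 breaks and C4-O8 breaks, so the ring is gone. C6-C2 rises to a double bond, C5-C4 rises to a double bond, O8-S3 rises to a double bond, and C2-C5 drops to a single bond.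

The one group that differs sits on C2, on both sides of each reaction. The hydrogen member carries a hydrogen there, and the 4-fluorophenyl member carries a 4-fluorophenyl group. C2 is itself an atom whose bonds change, and it stands next to C6, the carbon that parts from S3. On the left-hand side the group sits on a ring carbon of the double bond; on the right-hand side it sits on an inner carbon of the diene, double-bonded to C6 and single-bonded to C5.

Lower means more negative or less positive, and a lower member is named only where the two differ by more than 1.0 kcal/mol; the structures of reactants and products were optimised once, in the gas phase, and both media use them; neither the kind of energy nor the level changes: each number is an electronic reaction energy at B3LYP-D3(BJ)/def2-SVP; either member's reaction energy is a difference between the separate, relaxed molecules of the two sides: right-hand side less left-hand side.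

In the gas phase the reaction energy of the hydrogen member is 14.4 kcal/mol and that of the 4-fluorophenyl member 16.4 kcal/mol; the difference comes to 2.0 kcal/mol, and the lower value belongs to the hydrogen member.

Taken in a conductor-like polarizable continuum model of toluene, the reaction energy is 15.0 kcal/mol in the hydrogen member's case and 17.2 kcal/mol in the 4-fluorophenyl member's; the two differ by 2.2 kcal/mol, with the hydrogen member the lower.

The 4-fluorophenyl member's reaction energy less the hydrogen member's equals the energy of an exchange on paper, in which the 4-fluorophenyl member's reaction runs forwards and the hydrogen member's backwards.

Putting the conductor-like model of toluene in place of the gas phase shifts the hydrogen member's reaction energy by +0.6 kcal/mol and the 4-fluorophenyl member's by +0.8 kcal/mol: the difference goes from +2.0 kcal/mol to +2.2 kcal/mol, a change of 0.2 kcal/mol.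

The count for this class covers 240 pairs built from 221 reactions: signs aside, the median is 0.3 kcal/mol for a reaction energy's shift and 0.2 kcal/mol for a difference's change, and 0.4 kcal/mol bounds the change in eight pairs out of ten; a lower member can be named in the gas phase in 132 pairs: in the conductor-like model of toluene the same member is lower in 125, the other in none, and the call is too close in 7; this pair was itself counted.

If a further pair from the class is to be judged, estimate the difference in the conductor-like model of toluene by the one in the gas phase; eight times out of ten the two lie within 0.4 kcal/mol; in 125 of the 132 ranked pairs the lower member stays the same; the 0.2 kcal/mol of a difference compares with 0.3 kcal/mol for a reaction energy on its own: larger, though not double; whether the continuum model is right in itself, these counts do not say.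

Held against that rule, this pair's difference changes by 0.2 kcal/mol, within the rule's 0.4 kcal/mol; in the gas phase as in the conductor-like model of toluene, the lower reaction energy belongs to the hydrogen member.

How often such an estimate holds was counted on some computed cases of the class; for further cases it may hold less often.

A basis as small as def2-SVP describes oxidised sulfur poorly. The gas-phase reaction energies are better taken from ωB97M-V/def2-TZVP, which on the same geometries gives +8.8 kcal/mol for the hydrogen member and +9.8 kcal/mol for the 4-fluorophenyl member. By those values the two reaction energies are too close to rank.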